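In `[H]/N=[C:3]1\[C:7](=O)[NH:2][CH2:8]1` a ring of four atoms is drawn: C3, C7, N2 and C8. C3 carries an imine nitrogen outside the ring, C7 carries an oxygen, N2 a hydrogen, and C8 is a methylene. On the product side stand two molecules, `[NH:2]=[CH2:8]` and `N=[C:3]=[C:7]=O`. To get from one drawing to the other, C8-C3 breaks and N2-C7 breaks. C8-N2 rises to a double bond, and C7-C3 rises to a double bond as well. The ring is cut across into two pieces, and the four reacting atoms are the ring atoms themselves. Which other reactions change the same bonds?

The class is defined by the bonds that break and change their bond order (C8-C3 and N2-C7 break, and C7-C3 and C8-N2 change their bond order), by one reactant molecule and by the RGD1 data set, computed anew at B3LYP-D3(BJ)/def2-SVP; nothing else is shared by rule. The numbers of the class are counted over the 40 reactions of this class from the RGD1 data set that we have computed anew, each with a path of our own that joins its two ends.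

How far apart do the atoms of the two breaking bonds stand at such saddle points? At the short end of the spread, the collected geometries show a 10th-percentile C8-C3 length of 1.69 Å at the transition states of the class and a 10th-percentile N2-C7 length of 1.61 Å.

What does that give for this ring, before its own saddle point is looked at? For the carbon-carbon bond, the class card's estimate of 1.85 Å for C8-C3 at the transition state, made without this reaction, came out 0.41 Å too short. For the bond between nitrogen and the carbon that bears oxygen, the class card's estimate of 2.26 Å for N2-C7 at the transition state, made without this reaction, came out 0.17 Å too long.

What does this reaction's own saddle point look like? The optimised structure has lengths of 2.26 Å for C8-C3 and 2.09 Å for N2-C7 at the transition state. As for its place on the path, this is a late transition state.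

With the geometry settled, the question turns to height. A convention is needed to begin with: barriers are counted from the minimum at the reactant end of the path; unless something else is named they are given in electronic energy, in the gas phase, at ωB97M-V/def2-TZVP//B3LYP-D3(BJ)/def2-SVP.

How high do the barriers of the class lie? The anchor is a median barrier of the class of 51.0 kcal/mol in electronic energy above the minimum at the reactant end of the path. Around it the spread runs from a 10th-percentile barrier of the class of 37.8 kcal/mol to a 90th-percentile barrier of the class of 75.7 kcal/mol.

What height does the card assign to this ring opening, and where does that land? Here the class card's estimate of 50.1 kcal/mol for the barrier in electronic energy above the minimum at the reactant end of the path at ωB97M-V/def2-TZVP//B3LYP-D3(BJ)/def2-SVP in the gas phase, made without this reaction, came out 28.2 kcal/mol too low.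

How good is such an estimate over the reactions counted? Testing the card on itself yields a mean absolute error of 11.5 kcal/mol for the card's own estimate of the barrier in electronic energy (the median of the other members), each member left out in turn. Counted another way, for 5% of the members the left-out estimate lies within two kcal/mol of the calculated barrier.

What, then, does the calculation find for this reaction itself? The climb to the saddle point comes out as a barrier of 78.3 kcal/mol in electronic energy above the minimum at the reactant end of the path at ωB97M-V/def2-TZVP//B3LYP-D3(BJ)/def2-SVP in the gas phase. And where do the two fragments end up against the ring they came from? Between the ends of the path lies a reaction energy of 67.3 kcal/mol in electronic energy between the minima at the two ends of the path at ωB97M-V/def2-TZVP//B3LYP-D3(BJ)/def2-SVP in the gas phase.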